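Which bonds change in the step `O=[C:1](O)[C@@H:5](O)[CH2:8]O>>O/[CH:8]=[CH:5]\O.O=[CH:1]O`, and how high is its barrier?

At the saddle point the bonds change in a ring of four atoms: C1, C5, C8 and H8. The class of this step gathers steps that start from one molecule, drawn from two public data sets and recomputed at one level, in each of which, as here, a carbon-hydrogen bond forms, a carbon-carbon bond breaks, a carbon-hydrogen bond breaks and a carbon-carbon single bond becomes a double bond. In the steps of one class the same bonds change and the same ones share an atom; the members have at most 10 non-hydrogen atoms.

The reactant `O=[C:1](O)[C@@H:5](O)[CH2:8]O` is a chain of three carbons. C1 is the carbon of the carboxylic acid group, with a doubly bonded oxygen and a hydroxyl group. C5, the stereocentre in the middle of the chain, bears a hydroxyl group and one hydrogen, and is bonded to both C1 and C8. C8 is the end of the chain: it bears a hydroxyl group, the hydrogen H8 and one other hydrogen.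

The C5-C1 bond breaks, and the acid group parts from the chain. The C8-H8 bond breaks, and the former H8 is bound to C1 through the new C1-H8 bond. The C5-C8 bond rises to a double bond. One molecule gives two. The enediol `O/[CH:8]=[CH:5]\O` has the new double bond between C5 and C8; each of these carbons now bears one hydroxyl group and one hydrogen, and the two hydroxyl groups stand cis. In formic acid, `O=[CH:1]O`, C1 now bears the former H8 where C5 stood.

In this class one molecule passes through the saddle point; its barriers here are measured from the minimum at the reactant end of the path, at B3LYP-D3(BJ)/def2-SVP, gas phase, on that level's own geometries and harmonic frequencies. The energy that vibrations keep at absolute zero, the zero-point energy, differs between starting point and saddle point: that difference is added to the electronic barrier. -3.5 kcal/mol: that is the correction of this step, whose barrier is 77.2 kcal/mol in electronic energy and 73.7 kcal/mol with zero-point energy. 270 steps of the class are counted: their median correction is -3.7 kcal/mol, and four of five run from -5.7 kcal/mol to -2.9 kcal/mol; this step's correction lies inside that range. An estimate for a further step of the class: its electronic barrier with 3.7 kcal/mol taken off, give or take 2.0 kcal/mol; at least four counted steps in five bear that out. On this step the rule predicts 73.5 kcal/mol, the calculation finds 73.7 kcal/mol, 0.2 kcal/mol away, inside the margin.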